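Student: Which bonds change when this amine borane meets this imine, and what barrier comes with the step?

Tutor: Let us take it slowly and begin with the groups around the reacting atoms in the drawing: `COC[NH2+:6][BH3-:5].C/[CH:1]=[N:8]/C>>COC[NH:6][BH2:5].C[CH2:1][NH:8]C`.

As drawn, from left to right, this step is a transfer of two hydrogens from an amine borane to an imine.

In the amine borane, N6 carries a methoxymethyl group, H6 and another hydrogen, and it is bonded to B5, which holds H5 and two other hydrogens. N6 bears a formal plus charge and B5 a formal minus charge; neither charge remains in the products. In the imine, C1 carries a methyl group and one hydrogen, N8 carries a methyl group, and a double bond joins the two atoms. H6 passes from N6 to N8: H6-N6 breaks and H6-N8 forms. H5 passes from B5 to C1: B5-H5 breaks and H5-C1 forms. C1-N8 drops to a single bond.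

Every barrier here is an electronic energy at B3LYP-D3(BJ)/def2-SVP; nothing was optimised in a solvent model: the gas-phase geometries are kept, and the energy in such a model is computed on them as they are; barriers are heights above the separated molecules. From the gas phase to a conductor-like polarizable continuum model of toluene this step's barrier goes from 6.6 kcal/mol to 10.8 kcal/mol, a shift of +4.2 kcal/mol with the change of medium. Looking at all 117 counted steps of this class, the shift of the barrier has +5.2 kcal/mol as its median and +3.7 kcal/mol to +6.1 kcal/mol as the span of eight in ten; this step belongs to those counted and lies within that span. Should a further step of the class come up, the barrier in the conductor-like model of toluene is estimated as the one in the gas phase plus 5.2 kcal/mol; the margin that goes with the estimate is 1.5 kcal/mol, the span's greatest distance from the median; that margin is on the change of medium alone. With this step's own numbers the rule reads 6.6 kcal/mol plus 5.2 kcal/mol, or 11.8 kcal/mol; in the conductor-like model of toluene the calculation finds 10.8 kcal/mol; the gap, 1.0 kcal/mol, lies inside the margin; without the 5.2 kcal/mol of the rule the gap is 4.2 kcal/mol. This step's gas-phase barrier is better taken from ωB97M-V/def2-TZVP, which on the same geometries gives 14.2 kcal/mol.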